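Let me look at the drawing before I touch anything. The starting molecule is `COC12NC1(N)C2(C)C`, with labels `C[O:6][C:5]12[NH:9][C:4]1(N)[C:8]2(C)C`. I count the bonds atom by atom. C5 carries the methoxy oxygen O6. C5 is also bonded to N9, to C4 and to C8. C4 carries an amino group and is bonded to N9, to C5 and to C8. C8 carries two methyl groups. N9 bears one hydrogen. So I see two three-membered rings. One is made of C5, N9 and C4. The other is made of C5, C4 and C8. They share the carbon-carbon bond between C4 and C5. There are no formal charges anywhere.

Labels run through the whole chain; which of several like atoms carries a label into the next step is our convention and no finding. From the first structure to the last, by the labels: C8-O6 is there at the end and was not at the start; C5-C8, C4-N9 and C5-O6 were there at the start and are not at the end.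

That is the balance between the two ends. My work is to split it step by step. Which bonds change in the first step, and what molecule does that leave? What changes in the second step? How high is each barrier? I take the steps one at a time.

The first step. In step 1 C5-C8 and C4-N9 break. Two bonds break and none forms. I mark them on the drawing. C5-C8 breaks, and the all-carbon ring is gone. C4-N9 breaks, and the ring with nitrogen is gone. What is left is an open chain, with N9, C5, C4 and C8 in a row. The product is `[H]/N=C(\OC)C(N)=C(C)C`, with labels `[H]/[N:9]=[C:5](\[O:6]C)[C:4](N)=[C:8](C)C`. I read it off. C5-N9 rises to a double bond. C4-C8 rises to a double bond. Now I check each atom. C5 has a double bond to N9, a single bond to O6 and a single bond to C4. C4 has a double bond to C8, a single bond to C5 and its amino group. C8 keeps its two methyl groups. Every atom is satisfied, and no ring remains. At the saddle point the reacting atoms C5, C8, C4 and N9 form a ring of four atoms.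

Now I need energies.

All energies here are electronic energies, without zero-point or thermal corrections, at B3LYP-D3/TZVP in the gas phase; a barrier counts from the molecule before its step, optimised on its own. A trained classifier tied each saddle point to its reaction in the RGD1 data set, which reports no path followed from any of them at a DFT level; the energies, at B3LYP-D3/TZVP, are the set's own; bond orders and charges are ours, at B3LYP-D3(BJ)/def2-SVP on its geometries. The data set lists step 1 in the opposite direction: there the side told here as the reactant is listed as the product, and the barrier told here is counted from the data set's own energies of the saddle point and of that side.

How high is the climb out of the two fused rings? For this opening the calculation finds a barrier of 14.0 kcal/mol for step 1. Next to it stands a reaction energy of -66.2 kcal/mol for step 1. The way back has a reverse barrier of 80.1 kcal/mol for step 1.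

What does this saddle point look like? The two breaking bonds stand at 1.72 Å for C5-C8 and 2.23 Å for C4-N9 at the saddle point of step 1. A note on terms: bond orders are Wiberg bond orders in the IAO basis and charges are IAO charges, at B3LYP-D3(BJ)/def2-SVP on the data set's geometries. By that measure I find C5-C8 with a bond order of 0.69 at the saddle point of step 1 and C4-N9 with a bond order of 0.32. The other two bonds of the four-atom ring come out as C4-C8 with a bond order of 1.04 and C5-N9 with a bond order of 1.24. I commit to this picture and turn to the next step.

The second step. I take the open chain as it is drawn. O6 sits on C5. C8 is the outer end of the carbon-carbon double bond. In step 2 C8-O6 forms and C5-O6 breaks. One bond forms and one breaks. The methoxy group changes its carbon. The product is `COC(C)(C)C(N)=C=N`, with labels `C[O:6][C:8](C)(C)[C:4](N)=[C:5]=[NH:9]`. I read it off. C8-O6 is a new bond. C8 now has four single bonds: to O6, to C4 and to two methyl groups. C5-O6 is lost. C4-C8 drops to a single bond. C5-C4 rises to a double bond. C5 now has two double bonds, one to C4 and one to N9, and nothing else. C4 keeps its amino group. At the saddle point the reacting atoms O6, C5, C4 and C8 form a ring of four atoms.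

How high is this barrier? The computed answer is a barrier of 68.7 kcal/mol for step 2. The step comes with a reaction energy of 22.5 kcal/mol for step 2. The way back has a reverse barrier of 46.2 kcal/mol for step 2.

Where is the oxygen at this saddle point? The optimised structure has 1.95 Å for C8-O6 and 1.81 Å for C5-O6 at the saddle point of step 2. For the two bonds to oxygen I note C8-O6 with a bond order of 0.43 and C5-O6 with a bond order of 0.47. The carbon frame shows C4-C8 with a bond order of 1.18 and C5-C4 with a bond order of 1.39.

What does the profile look like as a whole?

The numbers do not say that a molecule would take this road: the data set holds each step as an entry of its own, and the joining is ours: one entry's product is the next entry's reactant, and its energies in the two entries agree within 0.05 kcal/mol.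

With that said, I place the sides on one scale. I have the product of step 1 lying 66.2 kcal/mol below the starting molecule. On the barriers: step 2 has the largest barrier, 68.7 kcal/mol, which is also the largest rise to any later saddle point: judged by electronic energy, it is the slowest step of this chain. One point to keep in mind: the highest point of this chain, the saddle point of step 1, does not belong to its slowest step: the largest barrier is step 2's. For the second saddle point: step 2's barrier, 68.7 kcal/mol, is counted from the product of step 1, which lies 66.2 kcal/mol below the starting molecule: so the saddle point of step 2 lies 2.5 kcal/mol above the starting molecule. For the last side: the end of this chain lies 43.7 kcal/mol below the starting molecule. And for the summit: the saddle point of step 1, 14.0 kcal/mol above the starting molecule, is the highest point of this chain.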